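`C[C@@H:5]1[CH2:8][C:3](c2c(F)c(F)c(F)c(F)c2F)=[N:7]1>>C/[CH:5]=[N:7]/[C:3](c1c(F)c(F)c(F)c(F)c1F)=[CH2:8]`

`C[Si](C)(C)[C:3]1=[N:7][C@@H:5](C)[CH2:8]1>>C[Si](C)(C)[C:3](=[CH2:8])/[N:7]=[CH:5]/C`

Taken from left to right as drawn, the one reaction is a four-electron ring opening of a 1-azetine and so is the other.

The single change between the two structures is the group on C3: a pentafluorophenyl ring in the pentafluorophenyl member, a silicon with three methyl groups in the trimethylsilyl member. Left-hand side of each: a four-membered ring of C3, N7, C5 and C8, with a methyl group on C5. Right-hand side of each: an open chain, atoms in the order C8, C3, N7, C5, with C8 as a methylene end and the methyl-bearing C5 at the other end.

Bond changes, identical in both members: C8-C5 breaks. Nothing new joins two atoms that were unbonded on the left. C8-C3 rises to a double bond and N7-C5 rises to a double bond; those two double bonds are what the right-hand side has that the left-hand side has not. C3-N7 drops to a single bond. C5 is a stereocentre on the left-hand side and none on the right.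

Now the group's place. It is bonded directly to C3 on both sides, through a ring carbon in the pentafluorophenyl member and through silicon in the trimethylsilyl member. C3 is an atom whose bonds change: on the left it is next to C8 and N7 and across the ring from C5; on the right it is the chain atom between C8 and N7. The five fluorines and the three silicon methyl groups stand on atoms whose bonds stay as drawn.

Either member's reaction energy is a difference between the reactant and the product, each at its lowest located minimum: right-hand side less left-hand side; which member has the lower, that is the more negative, reaction energy is said only for differences above 1.0 kcal/mol; the structures of reactants and products were optimised once, in the gas phase, and both media use them; the four reaction energies are electronic energies, computed at B3LYP-D3(BJ)/def2-SVP.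

For the reaction energy in the gas phase the calculation returns -5.0 kcal/mol for the pentafluorophenyl member and -10.1 kcal/mol for the trimethylsilyl member: the trimethylsilyl member is lower in reaction energy by 5.1 kcal/mol.

In a conductor-like polarizable continuum model of toluene, -4.6 kcal/mol is computed as the reaction energy of the pentafluorophenyl member, -9.6 kcal/mol as that of the trimethylsilyl member: a difference of 5.0 kcal/mol, and the trimethylsilyl member lies lower.

The trimethylsilyl member's reaction energy less the pentafluorophenyl member's equals the energy of an exchange on paper, in which the trimethylsilyl member's reaction runs forwards and the pentafluorophenyl member's backwards.

The step from the gas phase to the conductor-like model of toluene changes the reaction energy of the pentafluorophenyl member by +0.4 kcal/mol and that of the trimethylsilyl member by +0.5 kcal/mol; with its sign, the difference is -5.1 kcal/mol before and -5.0 kcal/mol after the change, 0.1 kcal/mol apart.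

Within the class (313 counted pairs from 264 reactions), a pair's difference changes by a median of 0.2 kcal/mol, against 0.5 kcal/mol for a reaction energy alone, both as sizes; in eight pairs out of ten the change is 0.5 kcal/mol or less; ranking is possible in the gas phase for 232 pairs: in the conductor-like model of toluene the ranking comes out the same in 225, opposite in none, too close to call in 7; this pair is part of that count.

For one more pair from the class, estimate the difference in the conductor-like model of toluene by the one in the gas phase; eight times out of ten the two lie within 0.5 kcal/mol; of the 232 ranked pairs the ranking survives in 225; one reaction energy alone shifts by 0.5 kcal/mol in the median, at least double the 0.2 kcal/mol of a difference; whether the continuum model is right in itself, these counts do not say.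

Carried over unchanged, this pair's difference would be off by 0.1 kcal/mol, within the 0.5 kcal/mol allowed; the trimethylsilyl member stays the lower member, in the gas phase and in the conductor-like model of toluene.

How often such an estimate holds was counted on some computed cases of the class; for further cases it may hold less often.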